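A: On seeing `CCC[NH2+:2][C@@:6]([C@](N)(CCCCN)C(F)=C)(OC)[O-:5].[O:1]=[c:7]1[nH:10]cccc1>>C(C[C@]([C@:6]([NH:2]CCC)(OC)[OH:5])(N)C(=C)F)CCN.[n:10]1cccc[c:7]1[OH:1]`, the forecaster thought that the separated charges on O5 and N2 would be poorly supported.

B: The change drawn is a proton relay through 2-pyridone that turns a zwitterionic tetrahedral adduct into the neutral form. Reading the drawing, N10-H10 and N2-H2 break, while O5-H10 and H2-O1 form. In the substrate, C6 carries O5, N2 and a methoxy group. In the pyridone, N10 carries H10 and C7 carries O1 by a double bond. What did that first thought imply for the barrier?

A: The forecaster reasoned that neutralising those charges should make the step easy. It judged that the main cost would be moving two light atoms and slightly tightening the ring. The barrier should then contain little beyond that cost.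

B: And the two protons?

A: The forecaster reasoned that the alkoxide on O5 would be the strongest base present and should pull H10 first. It expected N10-H10 to be clearly elongated at the saddle point.

B: What was expected for H2?

A: The forecaster argued that N2 and the pyridone oxygen would have broadly similar basicity, so H2 should be less strongly driven. It expected that transfer to wait until negative charge built on the ring and made O1 more basic. The forecaster pictured H2-O1 as a forming bond at the saddle point.

B: How high is the climb, then?

A: Both geometries and energies were obtained with OrbMol v2 (a neural network potential). Barriers count from the reactant-side minimum, in gas-phase electronic energy, where nothing else is named; at the reactant end the molecules form one complex. The step carries a reaction energy that comes to -2.1 kcal/mol from the first minimum to the last, where the products stay together as one complex. For the climb, the calculation shows a barrier that comes to 4.2 kcal/mol. The blind forecast of 3.0 kcal/mol for the barrier ended up 1.2 kcal/mol too low. The path was traced from a single starting conformer.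

B: What do the bonds look like at the saddle point?

A: The bond orders are Wiberg's, from GFN2-xTB. The two bonds to H10 show an O5-H10 bond order of 0.51 in the transition state and an N10-H10 bond order of 0.35. The two bonds to H2 show an N2-H2 bond order of 0.72 and an H2-O1 bond order of 0.16. The carbon-oxygen bonds show a C6-O5 bond order of 1.14 and an O1-C7 bond order of 1.40.

B: Which lengths go with the bonds around H10?

A: The computation finds N10-H10 of length 1.05 Å at the reactant end of the path, and the optimised structure shows N10-H10 of length 1.35 Å at the saddle point. The guess of 1.30 Å for N10-H10 lay 0.05 Å too short. On the receiving side, O5 carries O5-H10 measuring 1.15 Å in the transition state, set beside O5-H10 of length 0.99 Å at the product end of the path.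

B: And around H2?

A: N2 holds it with an N2-H2 length of 1.04 Å at the path's start, and computed next to that is N2-H2 at 1.09 Å at the saddle. The pyridone oxygen comes in with H2-O1 measuring 1.00 Å at the product end of the path, paired with H2-O1 at 1.54 Å at the saddle point. The guess of 1.40 Å for H2-O1 came out 0.14 Å too short. The potential approximates ωB97M-V/def2-TZVPD. To match DFT on similar steps, the energy of the saddle point was lowered by three tenths of a kcal/mol.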